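`Fc1ccccc1[C:2]1=[CH:6][CH2:8][CH:11]=[CH:7][CH2:4]1`

Let us look first at what sits on the ring as drawn. C2 carries the fluorophenyl group, with the fluorine on the aryl carbon next to the ring junction, and C2 stands directly beside C4, one of the two saturated ring carbons. The other saturated carbon, C8, lies across the ring and has ring carbons and hydrogens around it. We put the step on the board: `Fc1ccccc1[C:2]1=[CH:6][CH2:8][CH:11]=[CH:7][CH2:4]1>>Fc1ccccc1-[c:2]1[cH:6][cH:8][cH:11][cH:7][cH:4]1.[H][H]`.

As drawn, from left to right, this step is a loss of dihydrogen from a cyclohexa-1,4-diene to an arene.

We can read the main changes straight off: H8-H4 forms, while C8-H8 and C4-H4 break. How high is the climb, judging from the structures alone? The forecaster reasoned that the step would run as one concerted shift of six electrons. It reasoned that two carbon-hydrogen bonds, which it mistook for strong ones although both are doubly allylic and weak for their kind, would have to break with only a partial new bond between the hydrogens to pay for them. The forecaster expected the two hydrogens to need a long carry toward each other. The forecaster thought the aryl group should extend conjugation and ease the climb a shade. The forecaster judged that the gain from forming the arene would roughly cancel the bond debit. It expected the biaryl conjugation to tip the reaction energy slightly negative.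

Now we turn to numbers, and we note that barriers are counted from the reactant at its lowest located minimum; unless something else is named they are given in electronic energy, in the gas phase, at ωB97M-V/def2-TZVP//B3LYP-D3(BJ)/def2-SVP. For this saddle point the calculation arrives at a barrier in electronic energy above the reactant at its lowest located minimum at ωB97M-V/def2-TZVP//B3LYP-D3(BJ)/def2-SVP in the gas phase that comes to 49.6 kcal/mol. The blind forecast of 44.0 kcal/mol for the barrier in electronic energy above the reactant at its lowest located minimum at ωB97M-V/def2-TZVP//B3LYP-D3(BJ)/def2-SVP in the gas phase lies 5.6 kcal/mol under the calculated value.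

We have a second place to count from, the minimum at the reactant end of the path. Here we get a barrier in electronic energy above the minimum at the reactant end of the path at ωB97M-V/def2-TZVP//B3LYP-D3(BJ)/def2-SVP in the gas phase that comes to 49.5 kcal/mol.

Next we keep the geometries and change the way the energy is evaluated. Side by side, the barrier in electronic energy above the reactant at its lowest located minimum in the gas phase, always with the saddle point and the minima on both sides as optimised at B3LYP-D3(BJ)/def2-SVP, comes to 45.9 kcal/mol at B3LYP-D3(BJ)/def2-SVP, 50.9 kcal/mol at B3LYP/6-31G(d), 48.5 kcal/mol at B3LYP-D3(BJ)/6-31G(d), 50.1 kcal/mol at M06-2X/def2-TZVP and 49.6 kcal/mol at ωB97M-V/def2-TZVP. Let us take the shifts in turn. Set against B3LYP-D3(BJ)/def2-SVP, B3LYP/6-31G(d)//B3LYP-D3(BJ)/def2-SVP raises the barrier, counted from the reactant at its lowest located minimum, by 5.0 kcal/mol, both in electronic energy in the gas phase. Next, set against B3LYP-D3(BJ)/def2-SVP, B3LYP-D3(BJ)/6-31G(d)//B3LYP-D3(BJ)/def2-SVP raises the barrier, counted from the reactant at its lowest located minimum, by 2.6 kcal/mol, both in electronic energy in the gas phase. Last, set against B3LYP-D3(BJ)/def2-SVP, M06-2X/def2-TZVP//B3LYP-D3(BJ)/def2-SVP raises the barrier, counted from the reactant at its lowest located minimum, by 4.2 kcal/mol, both in electronic energy in the gas phase.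

Where does the step lead? The far end of the path brings a reaction energy of 0.3 kcal/mol in electronic energy between the minima at the two ends of the path at ωB97M-V/def2-TZVP//B3LYP-D3(BJ)/def2-SVP in the gas phase. Beside it we write a reaction energy of -3.1 kcal/mol in electronic energy between the minima at the two ends of the path at B3LYP-D3(BJ)/def2-SVP in the gas phase. Now we let the two products part and relax. The board then carries a reaction energy of 1.2 kcal/mol in electronic energy between the separate, relaxed molecules of the two sides at ωB97M-V/def2-TZVP//B3LYP-D3(BJ)/def2-SVP in the gas phase. The blind forecast of -3.0 kcal/mol for the reaction energy in electronic energy between the separate, relaxed molecules of the two sides at ωB97M-V/def2-TZVP//B3LYP-D3(BJ)/def2-SVP in the gas phase lies 4.2 kcal/mol under the calculated value.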